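`CCC(=O)[C@H:2]([C:5]#[CH:8])[O:6][S:7]C`

Notes to self. Bonds to make and break: C8-S7 has to form and C2-O6 has to break, in `CCC(=O)[C@H:2]([C:5]#[CH:8])[O:6][S:7]C>>CCC(=O)[CH:2]=[C:5]=[CH:8][S@:7](C)=[O:6]`.

As drawn, from left to right, this step is a [2,3]-sigmatropic rearrangement of a propargylic sulfenate to an allenyl sulfoxide.

On the left stands an ethyl ketone whose carbon next to the carbonyl, C2, is a stereocentre: it bears one hydrogen, O6 and a terminal alkyne attached through C5. O6 is joined to S7, and S7 also carries a methyl group, which gives sulfur two single bonds. In the alkyne, C5 is triple-bonded to C8, and C8 has one hydrogen. On the right stands a single molecule again, an allene with C2, C5 and C8 in a row. C2 has the ketone carbonyl and one hydrogen, and C8 has one hydrogen and the sulfoxide sulfur. The new C8-S7 bond joins the alkyne end to sulfur. With C2-O6 gone, C5-C2 rises to a double bond, and C8-C5 is drawn double where it was triple. O6 is now bonded to sulfur alone, and O6-S7 rises to a double bond. S7 has three neighbours, C8, O6 and the methyl carbon, and is drawn as a stereocentre.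

Only the level of the energy changes: the geometries are those of B3LYP-D3(BJ)/def2-SVP; a reaction energy is the difference between the reactant and the product, each at its lowest located minimum; electronic energies in the gas phase are used throughout.

From B3LYP-D3(BJ)/def2-SVP to ωB97M-V/def2-TZVP this step's reaction energy goes from 1.4 kcal/mol to -6.6 kcal/mol, a shift of -8.0 kcal/mol; the reaction energy's sign turns between the two levels.

In this class, with 89 steps counted, shifts run from -9.2 kcal/mol to -6.7 kcal/mol in eight cases of ten, with a median of -7.8 kcal/mol; this step is among those counted and lies inside that span.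

For a further step in this class, the reaction energy at ωB97M-V/def2-TZVP is estimated as the one at B3LYP-D3(BJ)/def2-SVP less 7.8 kcal/mol, give or take 1.4 kcal/mol (how far the span above reaches from its median); that margin is on the change of level alone.

This step by the rule: 1.4 kcal/mol less 7.8 kcal/mol comes to -6.4 kcal/mol; the calculation at ωB97M-V/def2-TZVP has -6.6 kcal/mol; 0.2 kcal/mol apart, inside the margin.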